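Let us put on the board what the forecaster could see, and what stayed hidden. It had the drawn structures, the list of bonds that change, and the question. It had no number from the calculation.

The reactant is `C[C@H:9]1O[C@H:4]2CC[C@H]21`. A four-membered ring holds the oxygen, and C9 and C4 are the two carbons bonded to that oxygen. C9 carries a methyl group and H9. C4 carries H4 and also belongs to the fused four-membered carbon ring. On the product side we draw `C[C-:9]1[O+]=[C:4]2CC[C@H]21` and `[H][H]`. C9-H9 breaks, C4-H4 breaks, and H9-H4 forms. The drawn product puts a formal negative charge on C9 and a formal positive charge on the oxygen, which is now double-bonded to C4. The reacting atoms, with the oxygen between the two carbons, make a ring of five.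

Now the reasoning. The forecaster reasoned that no partner takes up the hydrogens. It reasoned that two strong bonds from carbon to hydrogen would have to be paid for, and that only the new bond between the hydrogens and a weak delocalization over carbon, oxygen and carbon would come back. The forecaster thought the charged bicyclic product should lie high above the reactant, so the transition state should sit toward the product side. It expected the oxygen lone pair to help somewhat, and it expected the fused rings to hold the two hydrogens close enough to meet. The forecaster argued that both breaking bonds would have to be stretched well past their normal length before the bond between the hydrogens gained strength. It guessed that C4-H4 would be the slightly longer of the two, since it pictured H4 leaving as the hydride-like partner. The barrier, the forecaster concluded, should be very high.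

So much for the expectation; we turn to the geometry. At the start the calculation gives a C9-H9 distance of 1.11 Å at the reactant end of the path and a C4-H4 distance of 1.10 Å. At the saddle point it gives lengths of 0.91 Å for H9-H4 and 1.89 Å for C9-H9 and 1.58 Å for C4-H4 at the transition state. For the dihydrogen that leaves, it gives an H9-H4 distance of 0.77 Å at the product end of the path.

How far has each bond come? A word on the bookkeeping: charges are IAO charges and bond orders are Wiberg bond orders in the IAO basis, at B3LYP-D3(BJ)/def2-SVP. The calculation gives a C9-H9 bond order of 0.24 at the transition state, a C4-H4 bond order of 0.35 and an H9-H4 bond order of 0.61. Averaged over the set, the three forming and breaking bonds have made 67% of their change in bond order on average. On the course of the path, the path has a single stage.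

The hydride picture asks for the charges. At the saddle point the calculation puts a charge of -0.11 e on H9 at the transition state and a charge of 0.05 e on H4. So the guess that H4 would be the hydride-like partner, with C4-H4 the longer breaking bond, does not hold.

Now the energies, and here the convention: energies are given in electronic energy at ωB97M-V/def2-TZVP//B3LYP-D3(BJ)/def2-SVP in the gas phase, unless something else is named, and a barrier is counted from the minimum at the reactant end of the path. The calculation gives a barrier of 94.0 kcal/mol in electronic energy above the minimum at the reactant end of the path at ωB97M-V/def2-TZVP//B3LYP-D3(BJ)/def2-SVP in the gas phase. For the whole step it gives a reaction energy of 85.2 kcal/mol in electronic energy between the minima at the two ends of the path at ωB97M-V/def2-TZVP//B3LYP-D3(BJ)/def2-SVP in the gas phase.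

We go through the guesses one at a time. On the height of the climb, the blind forecast of 96.0 kcal/mol for the barrier in electronic energy above the minimum at the reactant end of the path at ωB97M-V/def2-TZVP//B3LYP-D3(BJ)/def2-SVP in the gas phase came out 2.0 kcal/mol too high, which counts as a hit. On where the saddle point lies, the blind forecast that the transition state would be late holds: this is a late transition state. On the bond at the methyl-bearing carbon, the blind forecast of 1.48 Å for C9-H9 at the transition state came out 0.41 Å too short. On the bond at the ring-fusion side, the forecast of 1.55 Å for C4-H4 came out 0.03 Å too short, which counts as a hit.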